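`C[C:1](c1ccccc1)=[N+:7]=[N-:5].[CH:9]#[CH:2]>>C[C@:1]1(c2ccccc2)[N:7]=[N:5][CH:2]=[CH:9]1`

`COC(=O)[C:1](C)=[N+:7]=[N-:5].[CH:9]#[CH:2]>>COC(=O)[C@:1]1(C)[N:7]=[N:5][CH:2]=[CH:9]1`

Taken from left to right as drawn, each of the two reactions is a 1,3-dipolar cycloaddition of a diazo compound to an alkyne.

The single change between the two reactions is the group on C1: a phenyl ring in the phenyl member, a methoxycarbonyl group in the methoxycarbonyl member. The left-hand side of each reaction holds two molecules. One is the diazo compound, in which C1, N7 and N5 are linked in a row, with a positive formal charge on N7 and a negative one on N5. The other is the alkyne, in which a triple bond joins C9 and C2. The right-hand side holds one neutral molecule, with a five-membered ring of C1, N7, N5, C2 and C9. In both members, two bonds form: C1-C9 and N5-C2. C1-N7 drops to a single bond, and C9-C2 drops to a double bond. The formal charges on N7 and N5 are gone, and C1 on the right-hand side is a ring carbon with four single bonds. On each side of each reaction the changed group stands directly on C1, an atom whose bonds change: through a ring carbon in the phenyl member, through the carbonyl carbon in the methoxycarbonyl member.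

Which member has the lower, that is the more negative, reaction energy is said only for differences above 1.0 kcal/mol; both reaction energies are defined alike: the difference between the separate, relaxed molecules of the two sides, with the left-hand side subtracted; only the level changes; the reaction energies stay electronic and in the gas phase; reactants and products keep the structures optimised at B3LYP-D3(BJ)/def2-SVP, at whichever level their energy is computed. The reaction energies at M06-2X/def2-TZVP are -48.1 kcal/mol (the phenyl member) and -44.4 kcal/mol (the methoxycarbonyl member); the phenyl member's reaction energy is the lower of the two, by 3.7 kcal/mol. For the reaction energy at ωB97M-V/def2-TZVP the calculation returns -53.5 kcal/mol for the phenyl member and -49.3 kcal/mol for the methoxycarbonyl member; the difference comes to 4.2 kcal/mol, and the lower value belongs to the phenyl member. The difference, the methoxycarbonyl member's reaction energy less the phenyl member's, is what a formal exchange would cost or give: the methoxycarbonyl member's reaction forwards together with the phenyl member's backwards. As the level changes, the phenyl member's reaction energy shifts by -5.4 kcal/mol, the methoxycarbonyl member's by -4.9 kcal/mol; that takes the difference from +3.7 kcal/mol to +4.2 kcal/mol: a change of 0.5 kcal/mol. Within the class (566 counted pairs from 491 reactions), by size, reaction energies shift by 5.2 kcal/mol in the median and differences change by 0.4 kcal/mol; eight in ten differences change by no more than 0.7 kcal/mol; a lower member can be named at M06-2X/def2-TZVP in 446 pairs: at ωB97M-V/def2-TZVP the same member is lower in 436, the other in none, and the call is too close in 10; the pairs counted for the class include this pair. If a pair is a new one of this class, take the difference as it stands at M06-2X/def2-TZVP and use that value at ωB97M-V/def2-TZVP: eight pairs out of ten stay within 0.7 kcal/mol; in 436 of the 446 ranked pairs the lower member stays the same; a difference changes by 0.4 kcal/mol in the median, a reaction energy on its own shifts by 5.2 kcal/mol: at least twice as much; the counts compare one setting with the other and give no verdict on either level. This pair's own difference changes by 0.5 kcal/mol between the two settings, within the rule's 0.7 kcal/mol; the ranking is the same both times: the phenyl member lies lower at M06-2X/def2-TZVP and at ωB97M-V/def2-TZVP.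

How often such an estimate holds was counted on some computed cases of the class; for further cases it may hold less often.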